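The structure is `CO[C@H]1COCC[C@H]1N[C@@H]1C[C@@H]2[C@](C(=O)N3CCc4ncc(C(F)(F)F)cc4C3)(C1)[CH2:5][N:1]([C:6]([C:2]#CC1CC1)=[O:4])[CH2:3]2`. At its far end a methoxy group sits on a tetrahydropyran ring, and the adjacent ring carbon carries a secondary amine. That amine nitrogen joins a cyclopentane ring fused to a pyrrolidine ring, and the quaternary fusion carbon bears an amide leading to a bicyclic pyridine with a trifluoromethyl group. The pyrrolidine nitrogen is N1, flanked by the methylene carbons C3 and C5. It bears the carbonyl carbon C6, with O4 as its oxygen and C2 as the first carbon of an alkyne that ends in a cyclopropyl ring. The moving part is C6-N1. What happens here is a rotation about the carbon-nitrogen bond in a tertiary amide. The acyl group, with O4 and C2, is the part that turns against the ring. Structures and energies are those of OrbMol v2 (a neural network potential).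

The forecast was made blind: the forecaster had the drawing, the type of step and a note on the start, and no number. The forecaster read N1 as a pyrrolidine-type nitrogen tied back by the fused frame, so that C3 and C5 crowded the acyl group little and the nitrogen donated its lone pair well, both points favouring a fairly strong partial double bond. The slim, linear alkyne at C2 added almost no strain to the ground state, so twisting released little, and the forecaster saw none of the lowering that bulkier acyl groups bring. The withdrawing alkyne carbon, the forecaster reasoned, increased the carbonyl's demand on the nitrogen lone pair, while the alkyne pi system gave a little back. C3 and C5 differed only remotely, C5 being next to the quaternary carbon bearing the other amide, so the forecaster placed the rotamers close in energy. At the saddle the forecaster pictured the nitrogen pyramidalising, its lone pair leaving conjugation and the axis taking on single-bond character. With no surrounding medium to stabilise the polar ground state, the forecaster set the barrier somewhat below its value in a polar environment.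

C5 and C3 trade places: C5 is on the side of O4 in the form it leaves, C3 in the form it reaches. The torsion angle O4-C6-N1-C3 moves from about -175° through 58° in the transition structure to about 10°. The dihedral angle O4-C6-N1-C5 reads -60° at the saddle, against about -10° in the form it leaves and about 170° in the form it reaches. At the saddle point both groups on N1 lean toward O4, one on each face of the carbonyl plane. In the form it leaves the total of the bond angles around N1 is 359°, at the saddle point about 330°, in the form it reaches 358°. C6-N1 is 1.36 Å in the form it leaves, 1.44 Å at the saddle point and 1.36 Å in the form it reaches. For the axis at the transition state the guess, 1.44 Å, equals what was computed. C6-O4 goes from 1.22 Å through 1.20 Å in the transition structure to 1.22 Å. In the form it leaves C6-C2 is 1.46 Å, at the saddle point 1.44 Å, in the form it reaches 1.46 Å. Barriers start from the first minimum, as gas-phase electronic energy, unless noted. The computation shows a 16.9 kcal/mol barrier in electronic energy and a free energy barrier of 16.6 kcal/mol at 298 K and one atmosphere (low modes after Grimme). The path was traced from a single initial conformer. The guess of 17.0 kcal/mol for the barrier in electronic energy was 0.1 kcal/mol too high. OrbMol v2 stands in for ωB97M-V/def2-TZVPD. End minus start is 0.6 kcal/mol in electronic energy, too little to call one the lower. The free energy of the step at 298 K comes to -0.3 kcal/mol. Just one of the two ways over the top was calculated.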